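What barrier does the calculation give for the step `C1CC[C:8]([CH:4]=[O:7])=[C:1]([CH3:6])C1>>C1CC/[C:8](=[CH:4]/[OH:7])[C:1](=[CH2:6])C1`, and what does that allow a reader to say of a next step of its class?

In the reactant `[CH3:6][C:1]1=[C:8]([CH:4]=[O:7])CCCC1`, a six-membered ring holds the double bond C1-C8; C8 bears the aldehyde group, with C4 and O7, and C1 bears the methyl group, C6, which carries the migrating hydrogen H6. The step drawn here, read from left to right, is a [1,5] sigmatropic shift of hydrogen from a methyl group, cis to the carbonyl group, to the oxygen of an enone or enal, giving a dienol. The C6-H6 bond breaks and the H6-O7 bond forms. C4-O7 drops to a single bond, C8-C4 rises to a double bond, C1-C8 drops to a single bond, and C6-C1 rises to a double bond. New in the product `[CH2:6]=[C:1]1CCCC/[C:8]1=[CH:4]/[OH:7]` are the hydroxyl group on C4 and the methylene end C6 on C1, with both carbon-carbon double bonds outside the ring.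

The geometries come from B3LYP-D3(BJ)/def2-SVP; the barriers, electronic energies in the gas phase, count from the reactant at its lowest located minimum. The barrier of this step: 30.6 kcal/mol at B3LYP/def2-SVP; 30.2 kcal/mol at B3LYP-D3(BJ)/def2-SVP; the move, -0.4 kcal/mol. The moves of 225 steps computed alike in its class have the median -0.3 kcal/mol; eight of ten are found in the span from -0.6 kcal/mol to +0.2 kcal/mol: this step lies inside that span. The class's median move, -0.3 kcal/mol, is slight, and the allowance is what counts; for a next step computed alike, put the B3LYP-D3(BJ)/def2-SVP barrier at the B3LYP/def2-SVP barrier plus the class's median, allowance 0.5 kcal/mol: the sum lay that near in eight of ten or more of the steps counted. Left as they are, this step's two barriers are 0.4 kcal/mol apart; the median puts the sum at 30.3 kcal/mol, a distance of 0.1 kcal/mol: within the allowance. This step is not among the 225 steps counted.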